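Let us start with what the forecaster had on the board and what it had to do without. It saw the structures, the bonds that change, the level, the medium and the question asked, and it saw no number of the calculation. We write the step up as drawn: `COC(=O)[c:4]1[n:1][cH:10][cH:2][n:11][n:5]1.CS[CH:9]=[CH2:8]>>COC(=O)[C@:4]12[N:1]=[CH:10][C@H:2]([N:11]=[N:5]1)[C@H:9](SC)[CH2:8]2`.

As drawn, from left to right, this step is a Diels-Alder reaction of an azine with an alkene.

Partner A is `COC(=O)[c:4]1[n:1][cH:10][cH:2][n:11][n:5]1`, which bears N1, C2, C4, N5, C10 and N11, and partner B is `[CH2:8]=[CH:9]SC`, which bears C8 and C9.

Partner A is a six-membered ring of three nitrogens and three carbons. The ester group stands on C4, which is bonded to N1 and N5, while C2 carries a hydrogen and is bonded to C10 and N11. N5 and N11 are bonded to each other. On partner B the methylthio group stands on C9, and C8 is a methylene end. Two bonds form, C4-C8 and C2-C9, and the two carbons of partner B end up as a bridge between C4 and C2. C8-C9 drops to a single bond, and the product drawing has double bonds at N1-C10 and N5-N11.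

What can be reasoned from that alone? The forecaster reasoned that the ester group should lower the empty orbital of partner A and that the methylthio group should raise the filled orbital of partner B. It thought this pairing well matched, and it expected the loss of entropy on joining two molecules to add to the free energy barrier. From these two considerations it inferred a value for the barrier. The forecaster mistook C9 for the nucleophilic end of partner B, which in a vinyl sulfide is the far carbon, here C8. It judged C2 to be the most electrophilic end of the ring system and C4 to be less electrophilic. The forecaster concluded that C2-C9 should be short at the transition state and that C4-C8 should be long. It reasoned that such unequal bonds and a ring only partly disrupted should make the transition state early.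

Now we turn to the calculation. One convention covers the energies from here on: unless something else is named, barriers are counted from the separated molecules and given in free energy (low modes after Grimme, 1 atm), in the gas phase, at ωB97M-V/def2-TZVP//B3LYP-D3(BJ)/def2-SVP.

We begin with how high the step climbs. On the board goes a barrier of 14.1 kcal/mol at B3LYP-D3(BJ)/def2-SVP in the gas phase, in electronic energy, above the separated molecules. We can split that height into what it costs to deform each partner and what the deformed partners give back. The 27.2 kcal/mol of electronic energy to distort partner A, the 11.8 kcal/mol of electronic energy to distort partner B and the electronic interaction energy of -24.9 kcal/mol between them add up to the barrier of 14.1 kcal/mol in electronic energy above the separated molecules at B3LYP-D3(BJ)/def2-SVP in the gas phase. One height remains to be written up. For the climb in free energy the calculation has a barrier of 34.2 kcal/mol at ωB97M-V/def2-TZVP//B3LYP-D3(BJ)/def2-SVP in the gas phase, in free energy (low modes after Grimme, 1 atm), above the separated molecules. The blind forecast of 24.0 kcal/mol for the barrier in free energy (low modes after Grimme, 1 atm) above the separated molecules at ωB97M-V/def2-TZVP//B3LYP-D3(BJ)/def2-SVP in the gas phase proved 10.2 kcal/mol too low. Across the whole step we write down a -1.2 kcal/mol reaction energy at ωB97M-V/def2-TZVP//B3LYP-D3(BJ)/def2-SVP in the gas phase, in free energy (low modes after Grimme, 1 atm), between the separate, relaxed molecules of the two sides.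

Next we look at the saddle point itself, one new bond at a time. The optimised structure has C4-C8 at 1.98 Å at the transition state. The forecast of 2.80 Å for C4-C8 proved 0.82 Å too long. At the other new bond we find C2-C9 at 2.27 Å. The forecast of 2.10 Å for C2-C9 proved 0.17 Å too short. For comparison, the path ends with C4-C8 at 1.55 Å at the product end of the path and C2-C9 at 1.57 Å.

What about the frontier orbitals of the two partners? The gap from the HOMO of partner A to the LUMO of partner B at B3LYP-D3(BJ)/def2-SVP, 7.0 eV, is larger than the gap from the HOMO of partner B to the LUMO of partner A at B3LYP-D3(BJ)/def2-SVP, 3.4 eV. Before we count electrons we need one more convention: the bond orders are of Wiberg's kind, in the IAO basis and the charges are IAO charges, at B3LYP-D3(BJ)/def2-SVP. And the charge that crosses between the partners? Partner B has given up 0.19 e of charge at the transition state, and partner A has taken up 0.19 e of charge at the transition state.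

How far have the bonds themselves come? The bond order of C2-C9 at the transition state, 0.32, is smaller than that of C4-C8, 0.49. Around the ring, the saddle point carries N5-N11 with a bond order of 1.65 at the transition state, N1-C10 with a bond order of 1.62 and C8-C9 with a bond order of 1.40. C4-C8 has covered 51% of the way to its product bond order, and C2-C9 has covered 35% of the way to its product bond order. The two forming bonds have made 43% of their change in bond order on average. The path runs in one stage. Where along the way does that put the saddle point? The blind forecast that the transition state would be early does not hold: the saddle point is central.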